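Let us begin with what the forecaster could see on this board: the two structures, the bonds that change, the level, the medium and the question asked. It could see no number of the calculation, and that is where we stand for the moment too. Here is the reaction as drawn: `FC(F)(F)c1cccc([CH2:7][OH:6])c1.C[C:8](CF)=[O:3]>>FC(F)(F)c1cccc([CH:7]=[O:6])c1.C[C@@H:8](CF)[OH:3]`.

The step drawn here, read from left to right, is an uncatalysed transfer of two hydrogens from an alcohol to a carbonyl group. Partner A is `[OH:6][CH2:7]c1cccc(C(F)(F)F)c1`, which bears H7, O6, H6 and C7, and partner B is `C[C:8](=[O:3])CF`, which bears O3 and C8.

Let us read the drawing slowly. The ring of partner A bears a trifluoromethyl group, and C7 hangs from the same ring with O6 on it. In partner B, C8 carries a methyl group, a fluoromethyl group and O3. H7-C7 and O6-H6 break, and H7-C8 and H6-O3 form. C7-O6 rises to a double bond, and C8-O3 drops to a single bond.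

Now the forecaster's line of thought. The forecaster pictured a hydride passing from C7 to C8 while a proton passed between the two oxygens. It reasoned that nothing would ease the polarising of the carbon-hydrogen bond at C7, with no metal, no base and no solvent around. The forecaster judged such transfers between neutral partners to be intrinsically expensive. It expected the trifluoromethyl group to make C7 a poorer source of hydride, and it expected the fluorine next to C8 to make hydride acceptance easier. The forecaster concluded that these two effects would roughly cancel, and that the barrier would stay near the generic value for this kind of transfer. It expected a step close to thermoneutral and symmetric in type, and it concluded that the transition state should sit centrally. H7 should stand roughly midway between C7 and C8. The forecaster assumed that O6-H6 would be stretched only moderately.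

Now we turn to the calculation, where the level is B3LYP-D3(BJ)/def2-TZVP//B3LYP-D3(BJ)/def2-SVP in the gas phase, the energies are given in electronic energy and a barrier is counted from the complex of the two partners, unless something else is named. The path has a single stage. For the step as a whole we have a -0.2 kcal/mol reaction energy at B3LYP-D3(BJ)/def2-TZVP//B3LYP-D3(BJ)/def2-SVP in the gas phase, in electronic energy, between the minima at the two ends of the path. For the climb, the calculation gives a 31.1 kcal/mol barrier at B3LYP-D3(BJ)/def2-TZVP//B3LYP-D3(BJ)/def2-SVP in the gas phase, in electronic energy, above the complex of the two partners. The blind forecast of 37.0 kcal/mol for the barrier in electronic energy above the complex of the two partners at B3LYP-D3(BJ)/def2-TZVP//B3LYP-D3(BJ)/def2-SVP in the gas phase lies 5.9 kcal/mol over the calculated value.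

What does the saddle point look like? It carries a single imaginary frequency of 1465i cm-1. Which motions make up that mode? Of the stretching of the four forming and breaking bonds in the imaginary mode, H6-O3 makes up 31%, and of the stretching of the four forming and breaking bonds in the imaginary mode, O6-H6 makes up 31%. On the carbon side, of the stretching of the four forming and breaking bonds in the imaginary mode, H7-C8 makes up 20%, and of the stretching of the four forming and breaking bonds in the imaginary mode, H7-C7 makes up 19%.

Let us take the carbon side of the geometry. For H7 we start from H7-C7 at 1.11 Å at the reactant end of the path. The optimised saddle point has H7-C7 at 1.34 Å at the transition state and H7-C8 at 1.34 Å. The forecast of 1.40 Å for H7-C8 is 0.06 Å longer than the calculated value and counts as a hit.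

Now the oxygen side. For H6 we start from O6-H6 at 0.97 Å at the reactant end of the path. The same optimised structure has H6-O3 at 1.20 Å at the transition state and O6-H6 at 1.19 Å. The forecast of 1.15 Å for O6-H6 is 0.04 Å shorter than the calculated value and counts as a hit.

What do the separate partners offer at the frontier? We find the HOMO of partner A at -7.2 eV at B3LYP-D3(BJ)/def2-SVP and the LUMO of partner B at -0.8 eV at B3LYP-D3(BJ)/def2-SVP. The gap from the HOMO of partner B to the LUMO of partner A at B3LYP-D3(BJ)/def2-SVP, 6.1 eV, is smaller than the gap from the HOMO of partner A to the LUMO of partner B at B3LYP-D3(BJ)/def2-SVP, 6.4 eV.

How far have the electrons and the bonds come at the saddle point? For this question, the charges are IAO charges and the bond orders are of Wiberg's kind, in the IAO basis, at B3LYP-D3(BJ)/def2-SVP. Partner A has given up 0.20 e of charge at the transition state, and partner B has taken up 0.20 e of charge at the transition state. The bond order of H7-C8 at the transition state, 0.44, and that of H6-O3, 0.43, are about the same, and the bond order of H7-C7 at the transition state, 0.47, and that of O6-H6, 0.45, are about the same. The two carbon-oxygen bonds stand at a C7-O6 bond order of 1.29 at the transition state and a C8-O3 bond order of 1.29. The four forming and breaking bonds have made 49% of their change in bond order on average. The structure has a synchronicity of 0.99 at the transition state. The blind forecast that the transition state would be central holds: the transition state is central.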